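Which bonds have to be made and broken in `O=[N+]([O-])[C@H:1]1[CH:7]=[N:5][CH2:6]1>>O=[N+]([O-])/[CH:1]=[CH:7]/[N:5]=[CH2:6]`? As drawn, from left to right, this step is a four-electron ring opening of a 1-azetine. One bond breaks, C1-C6, and no bond forms between atoms that were apart. The other changes belong to bonds that are already there: C1-C7 rises to a double bond, N5-C6 rises to a double bond, and C7-N5 drops to a single bond.

What are you looking at on the left? The reactant is a four-membered ring of three carbons and one nitrogen. Walk round it and you meet C1, C7, N5 and C6, and then you are back at C1. The ring has one double bond, and it joins C7 to N5. C7 carries one hydrogen. N5 carries no hydrogen and is bonded to C7 and C6 alone. C6 is a methylene carbon, bonded to N5 and C1 in the ring.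

What sits at the reacting atoms beyond that? C1 carries the one substituent of the molecule, a nitro group, along with one hydrogen, and C1 is drawn as a stereocentre. The nitro group is drawn with a positive charge on its nitrogen and a negative charge on one oxygen, which leaves the molecule neutral overall. The two ends of the breaking bond are therefore different: C1 holds the nitro group, and C6 holds two hydrogens.

And what is new on the right? In `[CH2:6]=[N:5]/[CH:7]=[CH:1]/[N+](=O)[O-]` the ring has gone, and you have an open chain with C1 at one end and C6 at the other. C6 is now a terminal methylene, C1 is no longer a stereocentre, and the nitro group and N5 stand trans across C1-C7.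

In this class one molecule passes through the saddle point; level, geometries and harmonic frequencies: B3LYP-D3(BJ)/def2-SVP; an ideal gas, 298.15 K, 1 atm; barriers count from the reactant at its lowest located minimum. From electronic to Gibbs free energy a barrier adds three changes: zero-point energy, thermal enthalpy, and entropy times minus the temperature. This reaction's barrier: 28.8 kcal/mol in electronic energy, 27.5 kcal/mol in free energy; the correction is -1.3 kcal/mol. Over 329 counted reactions of the class: a median of -1.6 kcal/mol, -2.4 kcal/mol to -1.1 kcal/mol for four in five; here it lies inside that range. A margin of 0.8 kcal/mol around the electronic barrier less 1.6 kcal/mol took in at least four in five of these reactions: keep it for a further reaction. 28.8 kcal/mol less 1.6 kcal/mol leaves 27.2 kcal/mol; computed: 27.5 kcal/mol; the gap, 0.3 kcal/mol, lies inside the margin.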